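`CCC[C:5]1([C:9](=O)[N:2]=[N+:4]=[N-:3])CC1`

Bonds to make and break: C5-N2 forms, while C5-C9 and N2-N4 break, all in the one step `CCC[C:5]1([C:9](=O)[N:2]=[N+:4]=[N-:3])CC1>>CCC[C:5]1([N:2]=[C:9]=O)CC1.[N:4]#[N:3]`. In that same step C9-N2 rises to a double bond and N4-N3 rises to a triple bond.

Start molecule, atom by atom: `CCC[C:5]1([C:9](=O)[N:2]=[N+:4]=[N-:3])CC1`. C5 is a ring carbon with four carbon neighbours: two ring methylene carbons, the propyl chain through its methylene end, and C9. The ring is a cyclopropane, three carbons in all. The propyl chain is unbranched. C9 is the carbonyl carbon, with its oxygen on a double bond, C5 on one side and N2 on the other. N2 opens the azide chain. It is double-bonded to N4, which carries the formal positive charge, and N4 is double-bonded to N3, which carries the formal negative charge. The molecule as a whole is neutral. Note to self: none of the reacting atoms carries a hydrogen.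

Products: `CCC[C:5]1([N:2]=[C:9]=O)CC1` and `[N:4]#[N:3]`. The first is an isocyanate, with the chain running from C5 to N2 to C9 to the oxygen. C9 now has just two neighbours, N2 and that oxygen, each on a double bond. The carbonyl oxygen remains on C9 throughout. C5 remains a member of the intact cyclopropane ring and still carries the propyl chain, so its only new neighbour is N2, in the place C9 held. The second product is dinitrogen, made of N4 and N3, a separate neutral molecule with no carbon in it. The formal charges of the azide chain are gone from both products.

This reaction's class has a card, which rests on 58 reactions of our own computing; each is, as drawn, a Curtius rearrangement, and has a path that joins its two ends; all of them start from an acyl azide in which a tertiary carbon shifts (Curtius). A barrier counts from the minimum at the reactant end of the path; all energies are electronic, at ωB97M-V/def2-TZVP//B3LYP-D3(BJ)/def2-SVP in the gas phase. Eight of ten barriers of the card lie between 28.1 kcal/mol and 31.1 kcal/mol; the median is 29.3 kcal/mol. Tried on its own members, each left out in turn, the median of the others misses the calculated barrier by 1.0 kcal/mol on the mean; 95% of these estimates lie within two kcal/mol. Made without this reaction, the estimate is 29.3 kcal/mol. Calculated, the barrier is 30.7 kcal/mol. Among the card's barriers this one lies inside the span that holds eight of ten. The estimate missed by 1.4 kcal/mol, too low; that is about as large as the card's mean error of 1.0 kcal/mol. At the saddle point, for C5-N2 the card's middle eight tenths run from 2.16 Å to 2.27 Å, the card's estimate is 2.23 Å, the calculated length 2.17 Å; for C5-C9 the card's middle eight tenths run from 1.57 Å to 1.67 Å, the card's estimate is 1.63 Å, the calculated length 1.57 Å; for N2-N4 the card's middle eight tenths run from 1.77 Å to 1.81 Å, the card's estimate is 1.79 Å, the calculated length 1.79 Å. By how far its bonds have changed, this is an early transition state.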